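Given `Cn1c2ccccc2c(C2O[C@@]3(C[N:6]4C[C@H]3CC4)CN=2)c1.C[CH2:8][Br:4]>>Cn1cc(C2=NC[C@]3(C[N@@+:6]4([CH2:8]C)CC[C@@H]3C4)O2)c2ccccc21.[Br-:4]`, the forecaster thought that the cage around N6 should make this nitrogen an eager attacker. The change drawn is an SN2 attack on an alkyl halide by a tertiary amine. What does the drawing itself settle? On the left stand the substrate and the bromoethane, both neutral; on the right N6 bears four carbons and a positive charge, and bromide is an ion of its own. N6-C8 forms and C8-Br4 breaks. The drawing leaves open the height of the barrier and the two distances at the transition state.

What could be argued from the structures alone? The forecaster reasoned that the three substituents of N6 are tied back, so that its lone pair should be exposed. That should favour a fairly low barrier. The methyl group on C8 should add a small cost. The forecaster judged the gas phase to be the main issue. It reasoned that charges created from neutral partners would be expensive, and that this would push the barrier up. The forecaster inferred a single figure for the barrier from these opposing thoughts. The forecaster pictured a late transition state. It expected the carbon-bromine bond to be strongly stretched there. It expected the N6-C8 bond to be clearly developed but longer than in the product.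

Before any figure is trusted, what has to be known? First, where the figures come from. The source of energies and coordinates is OrbMol v2, which is a neural network potential. Values are gas-phase electronic energy, measured from the two partners' complex, unless said otherwise.

How large is the barrier, then? The calculation shows a barrier of 27.5 kcal/mol. The blind guess of 20.0 kcal/mol for the barrier lies 7.5 kcal/mol under the calculated value. One initial conformer lies behind the barrier.

What does it mean to say how far a bond has changed? GFN2-xTB provided both the charges and the Wiberg bond orders.

Take the bond that breaks. The reactant has C8-Br4 of length 1.96 Å at the path's start, and the saddle point has a C8-Br4 separation of 2.51 Å in the transition state. The forecast of 2.50 Å for C8-Br4 is 0.01 Å shorter than the calculated value. How much of that bond remains in this picture? The same structure carries C8-Br4 with a bond order of 0.54.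

And the bond that forms? The optimised transition state carries N6-C8 with a bond order of 0.34. The product has an N6-C8 distance of 1.50 Å at the product end. At the saddle point the same two atoms stand with N6-C8 measuring 1.97 Å at the transition state. The forecast of 2.05 Å for N6-C8 is 0.08 Å longer than the calculated value. The potential imitates ωB97M-V with def2-TZVPD.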